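In `[H]/[N:7]=[CH:1]/[O:8][CH:5]1CC1>>C1C[CH:5]1[NH:7][CH:1]=[O:8]` the bond to make is N7-C5 and the bond to break is O8-C5. A carbon-nitrogen bond forms, a carbon-oxygen bond breaks, a carbon-oxygen single bond becomes a double bond and a carbon-nitrogen double bond becomes a single bond: this step and the other members of its class, steps that start from one molecule, taken from two public data sets and computed anew, share this pattern of bonds. Membership goes by the changing bonds and by which of them share an atom, not by what else the molecule bears; the largest member has 9 non-hydrogen atoms.

The starting material is a small, uncharged molecule with a cyclopropyl group on oxygen. Its working end is a carbon with an imine double bond. C1 bears one hydrogen, a double bond to N7 and a single bond to O8. N7 bears one hydrogen besides its link to C1. O8 joins C1 to C5, and this oxygen is the bridge between the imine carbon and the cyclopropyl group. C5 is a carbon of the three-membered ring: it bears one hydrogen and two methylene neighbours, and O8 is its one link outside the ring. Reading along the chain from nitrogen gives N7, C1, O8, C5, with N7 and C5 at its two ends, three bonds apart. At the saddle point the reacting atoms form a ring of four atoms. Inside the chain, C1-O8 rises to a double bond and N7-C1 drops to a single bond. The product is a formamide with the cyclopropyl group on nitrogen: the carbonyl group at C1 and O8 is new, N7 now bears C1, C5 and one hydrogen, and C5 now has N7 as its link outside the ring.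

In this class one molecule passes through the saddle point; level, geometries and harmonic frequencies: B3LYP-D3(BJ)/def2-SVP; an ideal gas, 298.15 K, 1 atm; barriers count from the minimum at the reactant end of the path. To reach a free energy of activation the electronic barrier is corrected for zero-point energy, for thermal enthalpy and, through minus the temperature times its change, for entropy. This step's barrier: 58.4 kcal/mol in electronic energy, 55.8 kcal/mol in free energy; the correction is -2.6 kcal/mol. Four in five of 46 counted steps of the class show a correction from -3.6 kcal/mol to -0.4 kcal/mol, median -1.9 kcal/mol; this step's correction lies inside that range. A margin of 1.7 kcal/mol around the electronic barrier less 1.9 kcal/mol took in at least four in five of these steps: keep it for a further step. Applied here the rule yields 56.5 kcal/mol, the calculation 55.8 kcal/mol; that leaves 0.7 kcal/mol, which is inside the margin.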